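The chloro member: `Cl[C:8]#[N+:9][O-:2].c1coc([C:1]#[N:5])n1>>Cl[c:8]1[n:9][o:2][c:1](-c2ncco2)[n:5]1`. The hydrogen member: `[CH:8]#[N+:9][O-:2].c1coc([C:1]#[N:5])n1>>c1coc(-[c:1]2[o:2][n:9][cH:8][n:5]2)n1`. Read from left to right, both reactions drawn here are of one class: each is a 1,3-dipolar cycloaddition of a nitrile oxide to a cyano group.

One thing differs between the two structures: the group on C8, a chlorine atom in the chloro member and a hydrogen atom in the hydrogen member. C8 is the carbon end of the nitrile oxide. It carries a triple bond to N9, which bears the formal positive charge, and N9 is bonded to O2, which bears the formal negative charge. Both reactions share one partner: an oxazole ring of five atoms with a cyano group on the ring carbon between the ring oxygen and the ring nitrogen. C1 is the cyano carbon and N5 the cyano nitrogen. In both members two bonds form, C8-N5 and O2-C1, and no bond breaks as drawn. The varied group sits directly on a reacting atom: C8 is one end of the new bond C8-N5. Each product holds a new ring of five atoms, running O2, N9, C8, N5, C1 and back to O2. C1 bears the untouched oxazole ring. C8 bears the chlorine atom in the chloro member's product and the hydrogen atom in the hydrogen member's product.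

The level B3LYP-D3(BJ)/def2-SVP and the gas phase hold for every barrier here; at 1.0 kcal/mol or less a gap counts as too close to call; a barrier means, for both members, the height above the separated molecules; each structure is optimised at B3LYP-D3(BJ)/def2-SVP, and the harmonic frequencies are computed on it at the same level; a free energy here means 298.15 K and an ideal gas at 1 atm for every molecule; the free energy, unlike the electronic energy, counts that two separate molecules give up free motion to reach one saddle point. The chloro member comes to a barrier of 7.5 kcal/mol in electronic energy, the hydrogen member to one of 12.6 kcal/mol; between the two lies a gap of 5.1 kcal/mol, the chloro member being the lower. For the chloro member the barrier in free energy is 20.6 kcal/mol, for the hydrogen member it is 23.8 kcal/mol: the two lie 3.2 kcal/mol apart, and the chloro member has the lower barrier. With the change of the kind of energy the chloro member's barrier moves by +13.1 kcal/mol and the hydrogen member's by +11.2 kcal/mol: the gap (the hydrogen member's barrier less the chloro member's) goes from +5.1 kcal/mol to +3.2 kcal/mol and so moves by 1.9 kcal/mol. Among 60 counted pairs that 45 reactions of the class form, by size, the median move is 12.4 kcal/mol for a barrier and 0.7 kcal/mol for a gap, and eight gaps of ten move by 1.2 kcal/mol or less; where the gap is called in electronic energy, in 44 pairs, the order holds in free energy in 36, turns in none and is too close to call in 8; this pair is among those counted. With a further pair of the class in view, the gap in electronic energy carries over to free energy as it is, within 1.2 kcal/mol in eight cases of ten; a barrier by itself moves by 12.4 kcal/mol in the median, at least twice as far as a gap (0.7 kcal/mol); these numbers leave aside how near the harmonic treatment comes to the truth. Worked on this pair: a move of 1.9 kcal/mol, beyond the 1.2 kcal/mol that eight of ten keep; the chloro member has the lower barrier in electronic energy and in free energy alike: the order holds.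

How often such an estimate holds was counted on some computed cases of the class; for further cases it may hold less often.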